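In `N=[C:3]=[NH:1].[O:8]=[CH:6][OH:9]>>N=[C:3]([NH2:1])[O:8][CH:6]=[O:9]`, the bonds to make are N1-H9 and C3-O8, and the bond to break is O9-H9. The step drawn here, read from left to right, is an addition of a carboxylic acid to a carbodiimide over a ring of six, giving the O-acylisourea. The carbodiimide `N=[C:3]=[NH:1]` has one hydrogen on each nitrogen and no other substituent. Its central carbon, C3, carries just its two nitrogens, each by a double bond, and N1 is one of them. The acid `[O:8]=[CH:6][OH:9]` is formic acid: C6 bears one hydrogen, the carbonyl oxygen O8 and the hydroxyl oxygen O9, which holds H9. H9 passes from O9 to N1. N1-C3 drops to a single bond. C6-O9 rises to a double bond, and O8-C6 drops to a single bond. In the product `N=[C:3]([NH2:1])[O:8][CH:6]=[O:9]`, O8 links C3 to C6, and N1 carries two hydrogens. The barriers told here are electronic energies, all at B3LYP-D3(BJ)/def2-SVP; a solvent model enters by single points alone, on the geometries optimised in the gas phase; a barrier is counted from the separated molecules. This step's barrier is 4.2 kcal/mol in the gas phase and 8.8 kcal/mol in a conductor-like polarizable continuum model of acetonitrile; the shift with the change of medium is +4.6 kcal/mol. Across the 31 steps counted in this class, a median shift of +4.1 kcal/mol is found, and a span of +2.8 kcal/mol to +4.7 kcal/mol for eight of ten; this step, itself counted, lies within that span. With a further step of the class in view, the estimate of the barrier in the conductor-like model of acetonitrile is the value in the gas phase plus 4.1 kcal/mol, in most cases within 1.3 kcal/mol (so far does the span reach from its median); the margin is on the shift alone, not on how true the continuum model is. Worked through for this step, 4.2 kcal/mol plus 4.1 kcal/mol equals 8.3 kcal/mol, while the conductor-like model of acetonitrile gives 8.8 kcal/mol, and that leaves 0.5 kcal/mol, inside the margin; without the 4.1 kcal/mol of the rule the gap is 4.6 kcal/mol.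

How often such an estimate holds was counted on some computed cases of the class; for further cases it may hold less often.

With the geometries unchanged, a better level, ωB97M-V/def2-TZVP, gives this step a gas-phase barrier of 11.0 kcal/mol.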